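In `CCO[C@H:1]1[O:6][O:9][O:7][CH2:5]1>>[O+:7]([O-:9])=[CH2:5].CCO[CH:1]=[O:6]` two bonds have to break, C5-C1 and O9-O6, and two others, C5-O7 and O6-C1, rise to double bonds. No bond forms between atoms that are apart in the reactant.

The step drawn here, read from left to right, is a cycloreversion of a primary ozonide to a carbonyl oxide and a carbonyl compound.

What does the reactant hold? The molecule `CCO[C@@H:1]1[CH2:5][O:7][O:9][O:6]1` is a five-membered ring with the atoms C1, O6, O9, O7 and C5 in that sequence. Three oxygens stand in a chain, with O9 in the middle, and the two ring carbons are bonded directly to each other. C1 bears one hydrogen and an ethoxy group, and it is the one stereocentre as drawn. C5 is a methylene carbon with two hydrogens and no other substituent.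

Where do the two breaks fall? C5-C1 is the one carbon-carbon bond of the ring. O9-O6 is one of the two oxygen-oxygen bonds of the chain, the one on the side of C1. The other oxygen-oxygen bond remains in place, and no bond of the ethoxy group changes. With both breaks, the ring falls into two fragments: C1 with O6 on one side, and C5 with O7 and O9 on the other.

What is new in the two products? The carbonyl oxide `[CH2:5]=[O+:7][O-:9]` has a double bond between C5 and O7, with a formal positive charge on O7 and a formal negative charge on the terminal O9. The carbonyl compound `CCO[CH:1]=[O:6]` is an ester, ethyl formate, with a double bond between C1 and O6. C1 now bears its hydrogen and ethoxy group beside that double bond, and it is a stereocentre no more.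

Both barriers count from the reactant at its lowest located minimum, at B3LYP-D3(BJ)/def2-SVP, with geometries and harmonic frequencies of that level, as an ideal gas at 298.15 K and 1 atm; in this class one molecule passes through the saddle point. Added here are the changes in zero-point energy and thermal enthalpy and the entropy term, which is minus the temperature times the change in entropy. A correction of -2.0 kcal/mol leads from 14.0 kcal/mol in electronic energy to 12.0 kcal/mol in free energy. The entropy term alone comes to -0.3 kcal/mol: a single molecule keeps its translation and nearly all its rotation on the way to the saddle point. In the 32 reactions counted for this class the median correction is -2.1 kcal/mol, four in five from -2.5 kcal/mol to -1.6 kcal/mol; here it lies inside that range. Among these reactions a correction of -2.1 kcal/mol brought the electronic barrier to the one in free energy, within a margin of 0.5 kcal/mol, in at least four cases in five. Here: 11.9 kcal/mol with the median correction, 12.0 kcal/mol by the calculation: 0.1 kcal/mol apart, inside the margin.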